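`O=[C:9]1[O:8][CH2:3][C@H:6]1OC(F)(F)F>>O=[C:9]=[O:8].FC(F)(F)O[CH:6]=[CH2:3]`

`N#CC[C@H:6]1[CH2:3][O:8][C:9]1=O>>N#CC[CH:6]=[CH2:3].O=[C:9]=[O:8]`

The pair shown is made of two reactions of a single class: from left to right as drawn, a loss of carbon dioxide from a beta-lactone ([2+2] cycloreversion to an alkene) each time.

The single change between the two structures is the group on C6: the trifluoromethoxy member carries a trifluoromethoxy group there, bound through its oxygen atom, and the cyanomethyl member carries a cyanomethyl group, bound through its methylene carbon. On the left-hand side of each reaction stands one molecule with a four-membered ring. The ring atoms are C9, O8, C3 and C6; C9 also bears a carbonyl oxygen, C3 is a methylene carbon, and C6 bears the changed group and one hydrogen. On the right-hand side stand two separate molecules: carbon dioxide, made up of C9, O8 and the carbonyl oxygen, and an alkene built on C3 and C6. In both members C6-C9 breaks and C3-O8 breaks, and the ring is gone. C6-C3 rises to a double bond, and O8-C9 rises to a double bond. The changed group sits on C6, an atom whose bonds change, on each side: in the ring it stands next to C3 and C9, and in the alkene it stands on one end of the new double bond, with C3 as the methylene end.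

Reaction energies are ranked with their signs, the more negative being the lower, and not ranked at 1.0 kcal/mol or less apart; only the medium changes; the reaction energies stay electronic and at B3LYP-D3(BJ)/def2-SVP; reactants and products keep their gas-phase structures, and the solvent model is applied to these in a single-point calculation; for both members the reaction energy is taken between the separate, relaxed molecules of the two sides, right-hand side less left-hand side.

Taken in the gas phase, the reaction energy is -16.7 kcal/mol in the trifluoromethoxy member's case and -11.9 kcal/mol in the cyanomethyl member's: the trifluoromethoxy member is lower in reaction energy by 4.8 kcal/mol.

In a conductor-like polarizable continuum model of acetonitrile the reaction energy of the trifluoromethoxy member is -13.5 kcal/mol and that of the cyanomethyl member -8.6 kcal/mol: the trifluoromethoxy member is lower in reaction energy by 4.9 kcal/mol.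

The difference, the cyanomethyl member's reaction energy less the trifluoromethoxy member's, is itself a reaction energy: that of a formal exchange, the cyanomethyl member's reaction run forwards and the trifluoromethoxy member's run backwards.

From the gas phase to the conductor-like model of acetonitrile, +3.2 kcal/mol is the shift of the trifluoromethoxy member's reaction energy and +3.3 kcal/mol that of the cyanomethyl member's; the difference reads +4.8 kcal/mol in the gas phase and +4.9 kcal/mol in the conductor-like model of acetonitrile and so changes by 0.1 kcal/mol.

The count for this class covers 196 pairs built from 106 reactions: the median sizes are 2.7 kcal/mol for the shift of a reaction energy and 0.6 kcal/mol for the change of a difference; in eight pairs out of ten the change stays at 1.0 kcal/mol or less; for the 140 pairs that can be ranked in the gas phase, the ranking in the conductor-like model of acetonitrile is the same in 120, reversed in none and too close to call in 20; that count includes this pair.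

On a further pair from this class, take the difference in the conductor-like model of acetonitrile to be its value in the gas phase: within 1.0 kcal/mol of that value eight times out of ten; of the 140 ranked pairs the ranking survives in 120; the 0.6 kcal/mol of a difference compares with 2.7 kcal/mol for a reaction energy on its own: at least double; the accuracy of the continuum model is not what these counts test.

For this pair the rule is off by 0.1 kcal/mol, a miss within the 1.0 kcal/mol that covers eight pairs in ten; the trifluoromethoxy member stays the lower member, in the gas phase and in the conductor-like model of acetonitrile.

How often such an estimate holds was counted on some computed cases of the class; for further cases it may hold less often.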